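The bonds to be made and broken are read from the labelled reaction `[CH:1]#[N+:5][CH2-:3].COC(=O)[C:8](SC)=[CH2:7]>>COC(=O)[C@@:8]1(SC)[CH2:3][N:5]=[CH:1][CH2:7]1`. The step drawn here, read from left to right, is a 1,3-dipolar cycloaddition of a nitrile ylide to an alkene. Two bonds form, C1-C7 and C3-C8, and no bond breaks outright, while C7-C8 drops to a single bond. The nitrile ylide `[CH:1]#[N+:5][CH2-:3]` is a chain of three heavy atoms. C1 carries one hydrogen and is triply bonded to N5, N5 carries the formal positive charge, and C3 is a methylene carbon on N5 with the formal negative charge. C1 and C3 are the two ends of the chain, and each of them takes up one new bond. The alkene `COC(=O)[C:8](SC)=[CH2:7]` has two different ends. C7 is an unsubstituted methylene carbon, with two hydrogens and no other group. C8 carries no hydrogen; it bears a methyl ester group, attached through its carbonyl carbon, and a methylthio group, attached through sulfur. The new bond C1-C7 joins the methine end of the ylide to the methylene end of the alkene, and the new bond C3-C8 joins the methylene end of the ylide to the substituted end of the alkene. The product `COC(=O)[C@@:8]1(SC)[CH2:3][N:5]=[CH:1][CH2:7]1` is a neutral five-membered ring of C8, C3, N5, C1 and C7, with no formal charge left on N5 or C3. N5 and C1 now share a carbon-nitrogen double bond, and C8 is a quaternary stereocentre, drawn with one configuration, that bears the ester group, the methylthio group, C3 and C7. Geometries from B3LYP-D3(BJ)/def2-SVP; on them electronic energies in the gas phase, barriers from the complex of the two partners. The two molecules first bind to a complex that lies 6.7 kcal/mol below them at B3LYP-D3(BJ)/def2-SVP; the saddle point lies above that complex and 3.7 kcal/mol below the separated molecules: hence the barriers here count from the complex. One caution: in a basis of this size each partner borrows the other's basis functions once the two are close, which lowers the complex and the transition state by a few kcal/mol against the separated molecules (basis-set superposition). At B3LYP-D3(BJ)/def2-SVP this step's barrier is 3.0 kcal/mol, at ωB97M-V/def2-TZVP 3.8 kcal/mol: a move by +0.8 kcal/mol. Among the 193 steps of its class computed alike the median move is +1.3 kcal/mol; between +0.5 kcal/mol and +1.9 kcal/mol lie eight of ten: this step lies inside that span. Add the class's median to a barrier at B3LYP-D3(BJ)/def2-SVP: in eight of ten or more of these steps the sum lay within 0.8 kcal/mol of the barrier at ωB97M-V/def2-TZVP; on a next step of the class allow for as much. On this step itself 3.0 kcal/mol with the median added gives 4.3 kcal/mol, 0.5 kcal/mol from the 3.8 kcal/mol at ωB97M-V/def2-TZVP: within that allowance; with nothing added the two barriers lie 0.8 kcal/mol apart; this step is itself among the 193 steps counted.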